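Start with what sits around the bonds that have to change in `C[C:9]1=[CH:6][C:2](=O)[C@@:3]1(C)c1ccncc1>>C/[C:9]([CH:6]=[C:2]=O)=[C:3](\C)c1ccncc1`. The ring as drawn has four carbons. C3 carries a methyl group and a pyridine ring, joined through the ring carbon opposite the nitrogen, and it is bonded to the carbonyl carbon C2 and to C9. C9 carries the second methyl group and is double-bonded to C6, which bears one hydrogen and links back to C2.

The step drawn here, read from left to right, is an electrocyclic ring opening of a cyclobutenone to a vinylketene.

Reading across the arrow, C2-C3 breaks, so the four-membered ring is gone. C2-C6 rises to a double bond, and the carbonyl carbon ends up between C6 and its oxygen. C9-C3 rises to a double bond, while C6-C9 drops to a single bond. Both methyl groups and the pyridine ring stay on the carbons that carried them.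

The saddle point and the minima on both sides were optimised at B3LYP-D3(BJ)/def2-SVP, and each other level here is a single point on those geometries. How high is the barrier at each level? What separates the two ends of the path? How far apart do the levels lie for this one saddle point?

For everything that comes next, barriers are counted from the minimum at the reactant end of the path; unless something else is named they are given in electronic energy, in the gas phase, at B3LYP-D3(BJ)/def2-SVP. The ring opening faces a barrier of 24.6 kcal/mol in electronic energy above the minimum at the reactant end of the path at B3LYP-D3(BJ)/def2-SVP in the gas phase. The first single point brings a barrier of 25.3 kcal/mol in electronic energy above the minimum at the reactant end of the path at B3LYP/6-31G(d)//B3LYP-D3(BJ)/def2-SVP in the gas phase. The second single point brings a barrier of 27.9 kcal/mol in electronic energy above the minimum at the reactant end of the path at M06-2X/6-311+G(d,p)//B3LYP-D3(BJ)/def2-SVP in the gas phase.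

Now the balance between the ring and the open chain. The calculation puts the step at a -0.3 kcal/mol reaction energy in electronic energy between the minima at the two ends of the path at B3LYP-D3(BJ)/def2-SVP in the gas phase. The first single point brings a 1.5 kcal/mol reaction energy in electronic energy between the minima at the two ends of the path at B3LYP/6-31G(d)//B3LYP-D3(BJ)/def2-SVP in the gas phase. The second single point brings a 1.0 kcal/mol reaction energy in electronic energy between the minima at the two ends of the path at M06-2X/6-311+G(d,p)//B3LYP-D3(BJ)/def2-SVP in the gas phase.

That leaves the barrier at each single point, set beside the level of the geometry. Set against B3LYP-D3(BJ)/def2-SVP, B3LYP/6-31G(d)//B3LYP-D3(BJ)/def2-SVP moves the barrier, counted from the minimum at the reactant end of the path, by 0.7 kcal/mol, which counts as about the same, both in electronic energy in the gas phase. Set against B3LYP-D3(BJ)/def2-SVP, M06-2X/6-311+G(d,p)//B3LYP-D3(BJ)/def2-SVP raises the barrier, counted from the minimum at the reactant end of the path, by 3.3 kcal/mol, both in electronic energy in the gas phase.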